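Bonds to make in `c1coc(/[CH:1]=[CH:7]/[CH:4]=[CH2:8])c1.O=C[C:5](Cl)=[CH2:2]>>O=C[C@@:5]1(Cl)[CH2:8][CH:4]=[CH:7][C@@H:1](c2ccco2)[CH2:2]1`: C8-C5 and C1-C2 form. No atom pair bonded on the left comes apart on the right. C8-C4, C7-C1 and C5-C2 each drop to a single bond, and C4-C7 rises to a double bond. On the left, `[CH2:8]=[CH:4]/[CH:7]=[CH:1]/c1ccco1` has the four-carbon chain C1, C7, C4, C8 with a furan ring on C1, and `[CH2:2]=[C:5](Cl)C=O` carries chlorine and the formyl group on C5, with C2 as its methylene end. The new ring as drawn has six atoms: C5, C8, C4, C7, C1, C2.

The step drawn here, read from left to right, is a Diels-Alder reaction.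

The saddle point between the two sides is endo, with formyl as the reference group, and s-cis, and there the reacting atoms form a ring of six atoms. That saddle point and the minima on both sides were optimised at B3LYP-D3(BJ)/def2-SVP; each other level in these notes is a single point on those same geometries.

Open questions for later me: how far does each single point shift the barrier away from the number at the geometry's own level? How high does the barrier stand at each level? And what does the reaction energy come to at each of them?

For the energies, the level is B3LYP-D3(BJ)/def2-SVP in the gas phase, the energies are given in electronic energy and a barrier is counted from the separated molecules, unless something else is named.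

Shifts go down ahead of barriers, one single point at a time. Set against B3LYP-D3(BJ)/def2-SVP, M06-2X/def2-TZVP//B3LYP-D3(BJ)/def2-SVP raises the barrier, counted from the separated molecules, by 5.2 kcal/mol; both barriers are in electronic energy in the gas phase. Next single point: set against B3LYP-D3(BJ)/def2-SVP, PBE0-D3(BJ)/def2-TZVP//B3LYP-D3(BJ)/def2-SVP moves the barrier, counted from the separated molecules, by 0.5 kcal/mol: the two values count as about the same; both barriers are in electronic energy in the gas phase. On to the third single point, where set against B3LYP-D3(BJ)/def2-SVP, ωB97M-V/def2-TZVP//B3LYP-D3(BJ)/def2-SVP raises the barrier, counted from the separated molecules, by 5.5 kcal/mol; both barriers are in electronic energy in the gas phase. And for the fourth, set against B3LYP-D3(BJ)/def2-SVP, ωB97X-D/def2-TZVP//B3LYP-D3(BJ)/def2-SVP raises the barrier, counted from the separated molecules, by 7.2 kcal/mol; both barriers are in electronic energy in the gas phase.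

With the shifts written down, the barriers themselves come in the same order of levels, the geometry's own level in front. Level after level on the same structures (the saddle point and the minima on both sides, from B3LYP-D3(BJ)/def2-SVP), the barrier in electronic energy above the separated molecules in the gas phase reads 11.2 kcal/mol at B3LYP-D3(BJ)/def2-SVP, 16.4 kcal/mol at M06-2X/def2-TZVP, 11.7 kcal/mol at PBE0-D3(BJ)/def2-TZVP, 16.7 kcal/mol at ωB97M-V/def2-TZVP and 18.4 kcal/mol at ωB97X-D/def2-TZVP.

Now the reaction energies, in that order again. The geometry's own level has a reaction energy of -40.7 kcal/mol between the separate, relaxed molecules of the two sides, in electronic energy at B3LYP-D3(BJ)/def2-SVP in the gas phase. The first single point comes out with a reaction energy of -41.3 kcal/mol between the separate, relaxed molecules of the two sides, in electronic energy at M06-2X/def2-TZVP//B3LYP-D3(BJ)/def2-SVP in the gas phase. The second has a reaction energy of -44.0 kcal/mol between the separate, relaxed molecules of the two sides, in electronic energy at PBE0-D3(BJ)/def2-TZVP//B3LYP-D3(BJ)/def2-SVP in the gas phase. The third carries a reaction energy of -44.7 kcal/mol between the separate, relaxed molecules of the two sides, in electronic energy at ωB97M-V/def2-TZVP//B3LYP-D3(BJ)/def2-SVP in the gas phase. For the fourth, the calculation gives a reaction energy of -42.0 kcal/mol between the separate, relaxed molecules of the two sides, in electronic energy at ωB97X-D/def2-TZVP//B3LYP-D3(BJ)/def2-SVP in the gas phase.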